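The forecaster could see the two drawn structures, the list of bonds that change, and the method to be used. It could see no energy, no distance and no bond order. The reactant is `[H]/N=[C:6](/[C:4](C(C)N)=[N:2]/[H])[CH2:5]C`, an open chain in which the two imine carbons C6 and C4 are neighbours; C6 carries the ethyl group through C5, and C4 is doubly bonded to N2. The product is `[H]/N=[C:6]1\[NH:2][C:4]1(C(C)N)[CH2:5]C`, in which C4, C6 and N2 make a three-membered ring and the ethyl group sits on C4. Reading one drawing against the other, C5-C6 breaks, C5-C4 forms, C6-N2 forms, and C4-N2 drops to a single bond. The reacting atoms C5, C4, N2 and C6 make up a ring of four at the saddle point.

The forecaster reasoned that the reactant has two conjugated imine groups and is at ease. It expected the product to give up that conjugation and to pay for a small ring with a double bond outside it, so that the product should lie above the reactant. The forecaster argued that a saddle point with so many bond changes would look like the product and not like the reactant. It thought an alkyl group would be a poor migrating group, and it expected scant help from the amino-bearing substituent on C4. The forecaster pictured C5 bridging the two carbons, and it expected C5 to stand closer to C4 than to C6. From all this it guessed a costly step.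

Now the geometry. The calculation gives C5-C4 at 1.89 Å and C6-N2 at 2.37 Å and C5-C6 at 2.18 Å at the transition state. For what follows, by bond order is meant the Wiberg bond order in the IAO basis, by charge the IAO charge, at B3LYP-D3(BJ)/def2-SVP on the data set's geometries. At the saddle point the calculation gives a C5-C4 bond order of 0.50 at the transition state, and a C5-C6 bond order of 0.29. For the ring-closing contact and the old double bond it gives a C6-N2 bond order of 0.18, and a C4-N2 bond order of 1.42. On how far the migrating carbon's two bonds have come: C5-C4 has made 50% of its change in bond order, and C5-C6 has made 72% of its change in bond order. On the ring closure: C6-N2 has made 15% of its change in bond order. On the two bonds that form: at the transition state, C5-C4 is further along than C6-N2. Over all three, the three forming and breaking bonds have made 46% of their change in bond order on average at the transition state.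

The next question is how high the saddle point stands. On the bookkeeping: barriers are counted from the reactant as the data set optimised it on its own; unless something else is named they are given in electronic energy, in the gas phase, at B3LYP-D3/TZVP. The saddle point and the energies, at B3LYP-D3/TZVP, come from the RGD1 data set, which assigned the saddle point to this reaction with a trained classifier and reports no path followed from it at a DFT level; ours, on the data set's geometries, are the bond orders and charges, at B3LYP-D3(BJ)/def2-SVP. For the forward direction the calculation gives a barrier in electronic energy at B3LYP-D3/TZVP in the gas phase (above the reactant as the data set optimised it on its own) that comes to 88.4 kcal/mol. Between the two sides it gives a 26.6 kcal/mol reaction energy in electronic energy at B3LYP-D3/TZVP in the gas phase (between the molecules of the two sides, each as the data set optimised it on its own). For the way back it gives a 61.9 kcal/mol reverse barrier in electronic energy at B3LYP-D3/TZVP in the gas phase (above the product as the data set optimised it on its own).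

That leaves the verdicts, item by item. On the new bond of the ethyl group: the blind forecast of 1.95 Å for C5-C4 at the transition state was 0.06 Å too long, which counts as a hit. On its old bond: the forecast of 2.15 Å for C5-C6 was 0.03 Å too short, which counts as a hit. On the character of the saddle point: the blind forecast that the transition state would be late does not hold: this is a central transition state. On the height of the barrier: the blind forecast of 65.0 kcal/mol for the barrier in electronic energy at B3LYP-D3/TZVP in the gas phase (above the reactant as the data set optimised it on its own) was 23.4 kcal/mol too low.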